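A: Start with the reacting atoms in `[C:3](#[CH:8])/C=C\CCCC/C=C\C#CC#CCCCC#CC#C[C@H](CO)O.[N-:2]=[N+:1]=[N:6]Cc1ccc(cc1)F>>C(#C/C=C\CCCC/C=C\[c:3]1[cH:8][n:2][n:1][n:6]1Cc1ccc(F)cc1)C#CCCCC#CC#C[C@@H](O)CO`. C3 and C8 are the two alkyne carbons. C8 carries one hydrogen, and C3 carries the alkenyl end of the long chain. On the azide, N6 carries the fluorobenzyl group, N1 is the central nitrogen, and N2 is the terminal nitrogen.

B: Which bonds have to form?

A: Two bonds form: C8-N2 and C3-N6. As drawn, the step is a cycloaddition of an azide to a terminal alkyne that gives the 1,5-triazole.

B: What could someone predict from the drawings?

A: The forecaster had the drawings, the bonds that change, the method and the questions, and no number. The forecaster judged the diyne and diol portions to be spectators. The forecaster reasoned that bending both the azide and the alkyne would be the main cost of the barrier. Conjugation of the alkyne with the neighbouring alkene should lower that barrier slightly. Placing the benzyl group beside the alkenyl group should add some cost in return.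

B: And the two new bonds, which one should be shorter at the saddle point?

A: The forecaster expected an early transition state. The forecaster reasoned that C8-N2 would be the shorter bond because little should oppose the approach of N2 to the unsubstituted C8. The forecaster argued that C3-N6 would be the longer bond because it joins two substituted atoms.

B: What does the optimised transition state have?

A: It has lengths of 2.10 Å for C8-N2 and 2.20 Å for C3-N6 at the saddle point. The forecast of 2.08 Å for C8-N2 lay 0.02 Å too short. Turning to the bond at C3, the forecast of 2.23 Å for C3-N6 lay 0.03 Å too long.

B: And those two bonds in the product?

A: The computed structure has a C8-N2 length of 1.36 Å in the path's last minimum and C3-N6 at 1.36 Å at the path's end.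

B: Can we put bond orders on the same picture?

A: Yes, and GFN2-xTB gave charges and Wiberg bond orders. The forming bonds show a C8-N2 bond order of 0.30 in the transition state and a C3-N6 bond order of 0.21. The alkyne carbons show a C8-C3 bond order of 2.52. The azide chain shows an N6-N1 bond order of 1.48 and an N1-N2 bond order of 2.03.

B: Which partner gives electrons?

A: The substrate has given up electron density at the saddle point, and the fluorobenzyl azide has taken up electron density at the saddle point.

B: How high does the barrier lie?

A: The energies and structures were obtained with OrbMol v2, a neural network potential. The potential imitates ωB97M-V/def2-TZVPD. A small network trained on similar steps at the potential's target DFT level corrected geometries and energies alike. The scale is gas-phase electronic energy, from the complex of the two partners. This step has a barrier that comes to 24.2 kcal/mol. The blind guess of 23.0 kcal/mol for the barrier came out 1.2 kcal/mol too low. Only one starting conformer and arrangement of the partners was followed.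

B: And the energy balance of the step?

A: The calculation puts it at a reaction energy of -69.1 kcal/mol from the first minimum to the last.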